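What did the forecaster have in hand? Only the drawn structures, the list of bonds that change, and the method to be used; no energy and no geometry. The reactant `N/N=C(/N)CC=O` is an open chain. In its labelled form, `N/[N:4]=[C:2](/N)[CH2:5][CH:3]=O`, the carbon C2 bears an amino group and is doubly bonded to N4, which carries a second amino group. The methylene carbon C5 links C2 to the formyl carbon C3. The product `N[N:4]1[CH2:5][C@:2]1(N)[CH:3]=O` holds a ring of three atoms, made of N4, C2 and C5, and the formyl group now sits on C2. To get there, C2-C3 forms, C5-N4 forms and C5-C3 breaks.

The forecaster reasoned that a shift of the formyl group coupled to ring closure should be costly, since it thought the old carbon-carbon bond would have to be largely broken while the new one was still absent. It reasoned that the amino groups would give only some help with developing charge separation. To the forecaster the formyl carbon was a poor migrating group, so a high barrier was expected. The forecaster pictured C3 bridging C2 and C5 almost symmetrically, with the new bond to C2 expected to be still long. It thought the closure of C5 onto N4 would be somewhat more advanced, because it judged that closure to be the driver of the shift. The forecaster concluded that the saddle point would be central.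

What has to be known to test this? To begin with, the geometry of the saddle point, where the reacting atoms form a ring of four atoms. For the migrating group, the optimised structure has C2-C3 measuring 1.59 Å at the transition state, against C2-C3 measuring 1.50 Å at the product end of the path. The blind forecast of 2.05 Å for C2-C3 at the transition state came out 0.46 Å too long. And the ring closure? There the saddle point shows C5-N4 measuring 2.06 Å. On that distance, the forecast of 1.95 Å for C5-N4 came out 0.11 Å too short, which counts as a hit. The bond to be given up is found as C5-C3 measuring 1.58 Å, compared with C5-C3 measuring 1.51 Å at the reactant end of the path.

Lengths alone do not say how far each bond has come, and for that a convention is needed: charges are IAO charges and bond orders are Wiberg bond orders in the IAO basis. By that count, C2-C3 has made 79% of its change in bond order at the transition state, while C5-N4 has made 42% of its change in bond order. The guess that C5-N4 would be the more advanced of the two does not hold. For the third bond, C5-C3 has made 18% of its change in bond order. The guess that this bond would be largely broken while C2-C3 was still absent does not hold either. Which motion carries the system over the top? The saddle point has a single imaginary frequency of 402i cm-1, and C5-N4 makes up 82% of the stretching of the three forming and breaking bonds in the imaginary mode. Averaged over the bonds, the three forming and breaking bonds have made 46% of their change in bond order on average at the transition state. Where along the path does that place the saddle point? The blind forecast that the transition state would be central holds: the saddle point is central.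

How high is the climb? One convention comes before the answer: unless something else is named, an energy here is an electronic energy at B3LYP-D3(BJ)/def2-SVP in the gas phase, and a barrier is counted from the minimum at the reactant end of the path. The end of the path lies at a 31.7 kcal/mol reaction energy in electronic energy between the minima at the two ends of the path at B3LYP-D3(BJ)/def2-SVP in the gas phase. The calculation arrives at a barrier in electronic energy above the minimum at the reactant end of the path at B3LYP-D3(BJ)/def2-SVP in the gas phase that comes to 83.4 kcal/mol. Set against this value, the blind forecast of 55.0 kcal/mol for the barrier in electronic energy above the minimum at the reactant end of the path at B3LYP-D3(BJ)/def2-SVP in the gas phase came out 28.4 kcal/mol too low.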